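`c1csc([C:1]#[N+:4][O-:8])c1.O=C[C:3](Cl)=[CH2:7]`

Five atoms make up the ring in which the bonds change: C1, N4 and O8 from one partner, C7 and C3 from the other. The reaction as drawn is `c1csc([C:1]#[N+:4][O-:8])c1.O=C[C:3](Cl)=[CH2:7]>>O=C[C@:3]1(Cl)[O:8][N:4]=[C:1](c2cccs2)[CH2:7]1`. As drawn, from left to right, this step is a 1,3-dipolar cycloaddition of a nitrile oxide to an alkene.

On the left, one molecule is a thiophene ring with the reacting chain attached. C1 carries the thiophene and is triple-bonded to N4, and N4 carries O8. N4 has a formal plus charge and O8 a formal minus charge. The other molecule is a small aldehyde. C3 bears a chlorine and the aldehyde group, and C7 is the methylene end, joined to C3 by a double bond.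

On the right stands a five-membered ring, with the thiophene on C1 and both the chlorine and the aldehyde group on C3. Reading across, two bonds form: C1-C7 and O8-C3. C7-C3 drops to a single bond. C1-N4 is drawn triple on the left and double on the right. C3 then carries four different neighbours: chlorine, the aldehyde carbon, O8 and C7.

Anyone planning this chemistry wants to know how high the climb is, where along the way it tops out, and how the two new bonds share the work. Energies are given in electronic energy at B3LYP-D3(BJ)/def2-SVP in the gas phase and a barrier is counted from the complex of the two partners, unless something else is named. The bond orders are of Wiberg's kind, in the IAO basis.

Watch the gaps between C1 and C7 and between O8 and C3. 2% of the way along the stretch of the path in which the bonds change, the electronic energy at B3LYP-D3(BJ)/def2-SVP in the gas phase lies 8.0 kcal/mol above the complex of the two partners; C1-C7 measures 2.50 Å (bond order 0.08), O8-C3 measures 2.71 Å (0.04).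

In the transition state the non-reacting carbonyl group on C3 is s-cis, with its oxygen on the same side of its bond to C3 as the double bond C7-C3. Where does the transition state lie? The transition state lies at 28% of the stretch of the path in which the bonds change. How high is it? The calculation gives a 12.9 kcal/mol barrier in electronic energy above the complex of the two partners at B3LYP-D3(BJ)/def2-SVP in the gas phase. Beside that stands a 15.4 kcal/mol barrier in electronic energy above the complex of the two partners at ωB97M-V/def2-TZVP//B3LYP-D3(BJ)/def2-SVP in the gas phase.

How far have the two forming bonds come there? The two forming bonds have made 25% of their change in bond order at the transition state, on average: by that measure (under 40% early, over 60% late) it is early; where it lies on the way, in per cent of the stretch, is another measure. Which of C1-C7 and O8-C3 has moved further at that point? C1-C7 is further along than O8-C3 at the transition state.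

Do the two bonds change together or one after the other? Along the path O8-C3 lags behind C1-C7. C1-C7 is half changed at 36% of the stretch of the path in which the bonds change, and O8-C3 is half changed at 67% of that stretch. The path has a single stage.

Back at the ring, C1-C7 and O8-C3 are the bonds to check again. 75% of the way along the stretch of the path in which the bonds change, the electronic energy at B3LYP-D3(BJ)/def2-SVP in the gas phase lies 12.9 kcal/mol below the complex of the two partners; C1-C7 measures 1.57 Å (bond order 0.93), O8-C3 measures 1.93 Å (0.59). The path goes on beyond the point at 75% of that stretch: the energy there is still 23.3 kcal/mol above the minimum at the product end of the path. The step carries a reaction energy that comes to -36.2 kcal/mol in electronic energy between the minima at the two ends of the path at B3LYP-D3(BJ)/def2-SVP in the gas phase. On the same geometries the more reliable ωB97M-V/def2-TZVP gives this step a reaction energy of -46.8 kcal/mol.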